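What can be read off the drawings before anything is computed? The azide `Fc1ccc([N:1]=[N+:6]=[N-:8])cc1` has its fluorinated benzene ring on N1; N6 stands in the middle of the chain, and N8 at its open end bears no group. The alkyne `CC[C:9]#[CH:3]` has an ethyl group on C9 and a hydrogen on C3.

Two orientations are open. The substituted carbon at substituted nitrogen path is `Fc1ccc([N:1]=[N+:6]=[N-:8])cc1.CC[C:9]#[CH:3]>>CC[c:9]1[n:1](-c2ccc(F)cc2)[n:6][n:8][cH:3]1`: N1-C9 forms, N8-C3 forms, and the drawn product is `CCc1cnnn1-c1ccc(F)cc1`, with the ethyl-bearing carbon next to the aryl-bearing nitrogen. The substituted carbon at terminal nitrogen path is `Fc1ccc([N:1]=[N+:6]=[N-:8])cc1.CC[C:9]#[CH:3]>>CC[c:9]1[n:8][n:6][n:1](-c2ccc(F)cc2)[cH:3]1`: N1-C3 forms, N8-C9 forms, and the drawn product is `CCc1cn(-c2ccc(F)cc2)nn1`, with the hydrogen-bearing carbon next to the aryl-bearing nitrogen. Each product as drawn has a ring of five atoms.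

What should decide between the two? The forecaster reasoned, mistakenly, that N1 would be the electrophilic end of the azide and that N8 would be its nucleophilic end; in an azide the substituted nitrogen is the nucleophilic end and the terminal nitrogen the electrophilic one. It thought that the ethyl group would push electron density toward C3 and make C3 the more nucleophilic carbon. From its mistaken picture of the azide, the forecaster argued that C3 on N1 and N8 on C9 would be the matched pairing. The forecaster expected that the ethyl group would come uncomfortably near the aryl ring when C9 meets N1. The forecaster expected that the substituted carbon at terminal nitrogen path would have the lower barrier.

Unless something else is named, barriers are counted from the separated molecules and given in electronic energy, in the gas phase, at ωB97M-V/def2-TZVP//B3LYP-D3(BJ)/def2-SVP. For the two barriers themselves: the blind forecast that the substituted carbon at terminal nitrogen path would have the lower barrier does not hold: the barrier in electronic energy above the separated molecules at ωB97M-V/def2-TZVP//B3LYP-D3(BJ)/def2-SVP in the gas phase on the substituted carbon at terminal nitrogen path, 20.3 kcal/mol, and that on the substituted carbon at substituted nitrogen path, 19.6 kcal/mol, are about the same.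

How large is that gap, exactly? The barrier in electronic energy above the separated molecules at ωB97M-V/def2-TZVP//B3LYP-D3(BJ)/def2-SVP in the gas phase of the substituted carbon at substituted nitrogen path and that of the substituted carbon at terminal nitrogen path lie 0.7 kcal/mol apart, which counts as about the same. Does a gap of that size separate the paths? The substituted carbon at substituted nitrogen path and the substituted carbon at terminal nitrogen path lie too close to name a winner.

Next come the transition states, and the terms need fixing first: by bond order is meant the Wiberg bond order in the IAO basis, by charge the IAO charge, at B3LYP-D3(BJ)/def2-SVP. Where on the way from the separate molecules to the ring does each saddle point stand? The transition state is early in both paths.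

What has to be known next is how far each new bond has come, one orientation at a time. N1-C9 has covered 19% of the way to its product bond order at the transition state of the substituted carbon at substituted nitrogen path, and N8-C3 has covered 25% of the way to its product bond order. Turning to the other orientation, N1-C3 has covered 22% of the way to its product bond order at the transition state of the substituted carbon at terminal nitrogen path, and N8-C9 has covered 23% of the way to its product bond order. How do N1-C3 and N8-C9 stand against each other? At the transition state of the substituted carbon at terminal nitrogen path, N8-C9 and N1-C3 are about equally far along.

What of the charges on the reacting atoms, taken atom by atom? Start at the open end of the azide: the charge on N8 at the transition state of the substituted carbon at terminal nitrogen path, -0.15 e, and that at the transition state of the substituted carbon at substituted nitrogen path, -0.13 e, are about the same. Next, N1 and the two alkyne carbons: the calculation has N1 with a charge of -0.18 e at the transition state of the substituted carbon at terminal nitrogen path, C3 with a charge of -0.20 e and C9 with a charge of -0.02 e. Beside them stand N1 with a charge of -0.20 e at the transition state of the substituted carbon at substituted nitrogen path, C9 with a charge of 0.01 e and C3 with a charge of -0.23 e.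

Is there anything to separate the two products? The reaction energy in electronic energy between the separate, relaxed molecules of the two sides at ωB97M-V/def2-TZVP//B3LYP-D3(BJ)/def2-SVP in the gas phase on the substituted carbon at terminal nitrogen path, -71.6 kcal/mol, and that on the substituted carbon at substituted nitrogen path, -71.1 kcal/mol, are about the same.

One last question: how do the two barriers compare at the level of the geometries? The barrier in electronic energy above the separated molecules at B3LYP-D3(BJ)/def2-SVP in the gas phase on the substituted carbon at terminal nitrogen path, 14.5 kcal/mol, and that on the substituted carbon at substituted nitrogen path, 13.7 kcal/mol, are about the same.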